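`C[C:1](=[O:7])[CH:8]=[C:6]=[O:5].c1coc([C:3]#[CH:2])c1>>C[c:1]1[o:7][cH:2][c:3](-c2ccco2)[c:6](=[O:5])[cH:8]1`

`C[C:1](=[O:7])[CH:8]=[C:6]=[O:5].FC(F)(F)[C:3]#[CH:2]>>C[c:1]1[o:7][cH:2][c:3](C(F)(F)F)[c:6](=[O:5])[cH:8]1`

The two reactions shown share their class: either one, taken from left to right as drawn, is a [4+2] cycloaddition of an alpha-oxoketene with an alkyne to a 4H-pyran-4-one.

A single change separates the two reactions: the group on C3 is a 2-furyl ring in the 2-furyl member and a trifluoromethyl group in the trifluoromethyl member. On the left-hand side of each reaction stand two molecules. One is the alpha-oxoketene, a chain in which C1 carries a methyl group and a double bond to O7, and C8 joins C1 to C6, which bears O5. The other is a terminal alkyne, with C2 carrying hydrogen and C3 carrying the changed group. On the right-hand side stands one molecule, a six-membered ring of O7, C1, C8, C6, C3 and C2. Two bonds are new in both members: O7-C2 forms and C6-C3 forms, and these close the ring. No connection between two atoms is gone, but the drawn bond types differ: O7-C1 drops to a single bond, C8-C6 drops to a single bond, C1-C8 rises to a double bond, and C2-C3, triple on the left-hand side, is double on the right-hand side. On both sides the changed group is bonded directly to C3, an atom of the new bond C6-C3.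

Which member has the lower, that is the more negative, reaction energy is said only for differences above 1.0 kcal/mol; the reaction energies compared come from the single level B3LYP-D3(BJ)/def2-SVP, for the gas phase; the structures of reactants and products were optimised once, at B3LYP-D3(BJ)/def2-SVP, and their harmonic frequencies come from that level too; both reaction energies are defined alike: the difference between the separate, relaxed molecules of the two sides, with the left-hand side subtracted; free energy is meant at 298.15 K, with each molecule as an ideal gas at 1 atm; both reactions join two molecules into one; the entropy lost with the free motion of two molecules enters only the free energy, with a plus sign.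

The reaction energies in electronic energy are -66.8 kcal/mol (the 2-furyl member) and -68.6 kcal/mol (the trifluoromethyl member); the two differ by 1.8 kcal/mol, with the trifluoromethyl member the lower.

The 2-furyl member has a reaction energy of -46.6 kcal/mol in free energy, the trifluoromethyl member one of -49.2 kcal/mol, so that the trifluoromethyl member lies 2.6 kcal/mol lower.

Run the trifluoromethyl member's reaction forwards and the 2-furyl member's backwards, on paper: the energy of that exchange is the trifluoromethyl member's reaction energy less the 2-furyl member's.

From electronic energy to free energy, +20.2 kcal/mol is the shift of the 2-furyl member's reaction energy and +19.4 kcal/mol that of the trifluoromethyl member's; that takes the difference from -1.8 kcal/mol to -2.6 kcal/mol: a change of 0.8 kcal/mol.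

For this class the count runs over 333 pairs, which draw on 229 reactions: a pair's difference changes by a median of 0.5 kcal/mol, against 18.8 kcal/mol for a reaction energy alone, both as sizes; in eight pairs out of ten the change is 1.1 kcal/mol or less; ranking is possible in electronic energy for 217 pairs: in free energy the ranking comes out the same in 201, opposite in none, too close to call in 16; this pair is part of that count.

Looking ahead to the next pair of this class, the difference in electronic energy serves as the estimate in free energy, to within 1.1 kcal/mol eight times out of ten; the lower member stays the lower in 201 of 217 pairs that can be ranked; one reaction energy alone shifts by 18.8 kcal/mol in the median, at least double the 0.5 kcal/mol of a difference; the accuracy of the harmonic treatment is not what these counts test.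

This pair's own difference changes by 0.8 kcal/mol between the two settings, within the rule's 1.1 kcal/mol; in electronic energy as in free energy, the lower reaction energy belongs to the trifluoromethyl member.

How often such an estimate holds was counted on some computed cases of the class; for further cases it may hold less often.

With the geometries unchanged, a better level, ωB97M-V/def2-TZVP, gives electronic reaction energies of -59.4 kcal/mol for the 2-furyl member and -61.8 kcal/mol for the trifluoromethyl member.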